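The forecaster thought at once of a sigmatropic shift of an allyl vinyl ether. I follow that thought before I look at any number. I start from `c1ccc(/[CH:7]=[CH:4]/[O:2][CH2:3][CH:9]=[CH2:8])nc1` and I want to reach `c1ccc([C@H:7]([CH2:8][CH:9]=[CH2:3])[CH:4]=[O:2])nc1`.

I read the drawing. O2-C3 breaks. C7-C8 forms. C4-O2 rises to a double bond, the carbonyl group of the aldehyde. C3-C9 rises to a double bond as well. C7-C4 drops to a single bond, and C9-C8 drops to a single bond. The reacting atoms are C7, C4, O2, C3, C9 and C8. The pyridyl ring stands on C7. The path I ask about has a boat shape.

Now the forecaster's reasoning, kept brief. The forecaster reasoned that the pyridyl ring would give up its conjugation with the enol ether double bond as C7 turns tetrahedral. It thought that this would cost something. The forecaster pictured radical-like character at the two ends of the array, and it thought that the ring at C7 would stabilise it. The net effect on the barrier was expected to be slightly helpful. The forecaster argued that the same delocalisation would stretch both changing bonds at the saddle point. The boat shape was expected to add to the barrier of the parent rearrangement and to lengthen the bonds further. The forecaster concluded that the transition state would be central.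

I commit to that and move to the computed geometry. I take the carbon-carbon bond as my opening question. The optimised saddle point has C7-C8 at 2.45 Å at the transition state. On that distance, the forecast of 2.30 Å for C7-C8 is 0.15 Å shorter than the calculated value and counts as a hit. The same bond ends as C7-C8 at 1.54 Å at the product end of the path.

Next the carbon-oxygen bond. It starts with O2-C3 at 1.42 Å at the reactant end of the path. At the saddle point I find O2-C3 at 2.01 Å at the transition state. The forecast of 1.95 Å for O2-C3 is 0.06 Å shorter than the calculated value and counts as a hit.

How far has each bond come? A convention is needed here: the bond orders are of Wiberg's kind, in the IAO basis and the charges are IAO charges, at B3LYP-D3(BJ)/def2-SVP. In these terms, C7-C8 has made 26% of its change in bond order at the transition state. For the other bond, O2-C3 has made 62% of its change in bond order. I note that on average the two forming and breaking bonds stand at 44% of their change in bond order. As to where the saddle point lies on the path, the blind forecast that the transition state would be central holds: the transition state is central.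

The vibration is my check that this is one saddle point: it has a single imaginary frequency of 377i cm-1.

Only the energy is left. The convention comes before the value: barriers are counted from the minimum at the reactant end of the path; unless something else is named they are given in enthalpy, in the gas phase, at ωB97M-V/def2-TZVP//B3LYP-D3(BJ)/def2-SVP. From reactant to product the calculation gives a reaction energy in enthalpy between the minima at the two ends of the path at ωB97M-V/def2-TZVP//B3LYP-D3(BJ)/def2-SVP in the gas phase that comes to -14.8 kcal/mol. The climb comes out as a 34.8 kcal/mol barrier in enthalpy above the minimum at the reactant end of the path at ωB97M-V/def2-TZVP//B3LYP-D3(BJ)/def2-SVP in the gas phase. For this height, the blind forecast of 33.0 kcal/mol for the barrier in enthalpy above the minimum at the reactant end of the path at ωB97M-V/def2-TZVP//B3LYP-D3(BJ)/def2-SVP in the gas phase lies 1.8 kcal/mol under the calculated value and counts as a hit.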